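Which bonds have to be made and which broken is read off the labelled reaction: `O=c1o[cH:6][cH:3][cH:8][cH:9]1.C[C:5]([N+](=O)[O-])=[CH2:2]>>C[C@@:5]1([N+](=O)[O-])[C@H:6]2OC(=O)[C@H:9]([CH:8]=[CH:3]2)[CH2:2]1`. As drawn, from left to right, this step is a Diels-Alder reaction of a 2-pyrone with an alkene. The pyrone `O=c1o[cH:6][cH:3][cH:8][cH:9]1` is a cyclic ester, a six-membered ring of five carbons and one oxygen. C6 is the ring carbon that bears the ring oxygen, and C9 is the ring carbon that bears the carbonyl carbon of the ester group. The alkene `C[C:5]([N+](=O)[O-])=[CH2:2]` has its double bond between C2, a methylene end, and C5, which carries a methyl group and a nitro group, the latter drawn with a positive nitrogen and a negative oxygen. Two bonds form between the molecules: C9-C2 joins one end of the pyrone's four-carbon run to the methylene end, and C6-C5 joins the other end to the substituted alkene carbon. No pair of atoms loses its bond outright. C2-C5 drops to a single bond, and so do C3-C6 and C9-C8, while C8-C3 rises to a double bond. The product `C[C@@:5]1([N+](=O)[O-])[C@H:6]2OC(=O)[C@H:9]([CH:8]=[CH:3]2)[CH2:2]1` is one bicyclic molecule with C6 and C9 as bridgeheads. Three bridges of two atoms each span them: the ester group, C3 with C8, and C5 with C2. C5, C6 and C9 are stereocentres in the product as drawn. The two reaction energies told here are taken between the separate, relaxed molecules of the two sides, as the product side's energy less the reactant side's; in this class two molecules become one; a single level serves throughout, B3LYP-D3(BJ)/def2-SVP in the gas phase, for geometries and harmonic frequencies too; 298.15 K, every species an ideal gas at 1 atm. The electronic reaction energy of this step, -26.4 kcal/mol, becomes -7.7 kcal/mol in free energy: the correction amounts to +18.7 kcal/mol. The entropy term alone comes to +15.3 kcal/mol: the product is one molecule where two moved and turned freely, and that motion is now vibration; the remaining +3.4 kcal/mol of the correction comes from zero-point energy and thermal enthalpy. Leaving the class aside and counting all 22,021 computed steps in which two molecules become one, none larger than 28 non-hydrogen atoms, the median correction is +18.1 kcal/mol, four in five from +16.1 kcal/mol to +19.7 kcal/mol; so a step of no known class is estimated by its electronic reaction energy plus 18.1 kcal/mol, with 2.0 kcal/mol as the margin. The margin is too narrow for some kinds of joining, though, whose correction is only about 15 kcal/mol. The 317 steps counted for this class have their median correction at +18.8 kcal/mol, and four in five of the corrections lie between +18.1 kcal/mol and +19.5 kcal/mol; this step's own correction lies inside that range. For a further step of the class: add 18.8 kcal/mol to its electronic reaction energy to obtain the one in free energy; margin 0.7 kcal/mol, that range's farthest reach from its median; what the margin covers is the correction's spread, not the error of a reaction energy. Worked on this step, the rule by the count of molecules gives -8.3 kcal/mol; computed: -7.7 kcal/mol; 0.6 kcal/mol apart, inside the count's margin of 2.0 kcal/mol. By the class's rule the estimate is -26.4 kcal/mol plus 18.8 kcal/mol, or -7.6 kcal/mol: a gap of 0.1 kcal/mol to the computed -7.7 kcal/mol, inside that rule's margin of 0.7 kcal/mol; here the class's rule comes nearer.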